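`CC(C)(C)[S@:6](=[O:4])[S:2][CH2:8]C#N`

Which of H8-O4, H8-C8 and S2-S6 must be made, and which broken, in `CC(C)(C)[S@:6](=[O:4])[S:2][CH2:8]C#N>>CC(C)(C)[S:6][OH:4].N#C[CH:8]=[S:2]`?

As drawn, from left to right, this step is a syn elimination of a thiosulfinate over five centres, giving a thiocarbonyl compound and a sulfenic acid.

What stands on the left? The reactant `CC(C)(C)[S@:6](=[O:4])[S:2][CH2:8]C#N` is a chain of two sulfur atoms. S6 bears O4 as a doubly bonded oxygen, a carbon with three methyl groups, and S2, and it is drawn as a stereocentre. S2 links S6 to C8, a methylene carbon with a cyano group, and H8 is one of the two hydrogens on C8.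

What stands on the right? The sulfenic acid `CC(C)(C)[S:6][OH:4]` holds S6, O4 and H8, with S6 joined to O4 and O4 joined to H8; it has no stereocentre. The thiocarbonyl compound `N#C[CH:8]=[S:2]` holds C8 and S2, and C8 carries one hydrogen and the cyano group.

How do the two sides connect? H8-O4 is the new bond on the product side. H8-C8 and S2-S6 are gone: H8 passes from C8 to O4, and S6 parts from S2. C8-S2 rises to a double bond, and S6-O4 drops to a single bond. The ring of five atoms at the transition state is made up of H8, O4, S6, S2 and C8.

By reaction energy is meant the difference between the separate, relaxed molecules of the two sides; the comparison is of electronic energies in the gas phase; both levels are run on one set of geometries, from B3LYP-D3(BJ)/def2-SVP. The reaction energy of this step is 25.5 kcal/mol at M06-2X/def2-TZVP, 26.9 kcal/mol at ωB97M-V/def2-TZVP; that is a shift of +1.4 kcal/mol. Among the 96 steps counted for this class, the shift has a median of +1.5 kcal/mol, eight of ten from +0.9 kcal/mol to +2.0 kcal/mol; among those counted, this step lies inside that span. Given a further step of the class, add 1.5 kcal/mol to its reaction energy at M06-2X/def2-TZVP to estimate the one at ωB97M-V/def2-TZVP, with a margin of 0.6 kcal/mol, that span's farthest reach from its median; it is the shift's spread that the margin measures: how near either level comes to the true value is another matter. Worked on this step, 25.5 kcal/mol plus 1.5 kcal/mol makes 27.0 kcal/mol, against 26.9 kcal/mol at ωB97M-V/def2-TZVP; the difference, 0.1 kcal/mol, is inside the margin; if the 1.5 kcal/mol is left out, the gap comes to 1.4 kcal/mol.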